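I start by reading the groups on the reacting atoms straight off the drawing: `CCOC(=O)[N-:7]/[N+:5](C)=[N:3]/C.CC(=O)[C:9]#[CH:6]>>CCOC(=O)[N:7]1[N:5](C)[N:3](C)[C:9](C(C)=O)=[CH:6]1`. On the left stands a chain of three nitrogens. N7 at one end carries an ethoxycarbonyl group, so a carbamate carbonyl sits right on that end. N5 in the middle carries a methyl group, and N3 at the other end carries a methyl group of its own. N7 bears the formal negative charge and N5 the formal positive charge, and N5 is drawn with a double bond to N3. The second molecule is a small terminal alkyne. C9 carries an acetyl group, so a ketone carbonyl sits right next to the triple bond, and C6 carries a single hydrogen.

What has to happen? The chain has two ends, N3 and N7, and the alkyne has two ends, C9 and C6. Joining end to end closes a five-membered ring of three nitrogens and two carbons. In the drawn product, N3 is bonded to the acetyl-bearing carbon C9, and the carbamate nitrogen N7 is bonded to the hydrogen-bearing carbon C6. Both new bonds, N3-C9 and N7-C6, form in the same step. N3-N5 drops to a single bond, and C9-C6 goes from a triple bond to a double bond, the one double bond left in the ring. Every atom of the product is drawn neutral, and each ring nitrogen keeps its substituent. At the transition state the reacting atoms form a ring of five atoms. How high is the barrier to this ring closure?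

No structure was relaxed in a solvent: each number there rests on single points at the gas-phase geometries and is set against the gas phase; energies are electronic, at B3LYP-D3(BJ)/def2-SVP, the barrier counted from the complex of the two partners; 0.5 kcal/mol or less counts as about the same. The calculation gives this closure a barrier of 10.7 kcal/mol in the gas phase. With the conductor-like model, acetonitrile raises the barrier by 0.2 kcal/mol; toluene raises it by 0.1 kcal/mol: both count as about the same as in the gas phase. With SMD, acetonitrile lowers the barrier by 0.4 kcal/mol; toluene lowers it by 0.7 kcal/mol: the first counts as about the same as in the gas phase. For toluene SMD leaves the barrier 0.8 kcal/mol below the conductor-like model's, the larger of the two gaps between the models. Charges are IAO charges. The labelled atoms are the three chain nitrogens N7, N5 and N3 and the two alkyne carbons C9 and C6; at them N3-C9 and N7-C6 form, N3-N5 drops to a single bond, and C9-C6 goes from a triple bond to a double bond. The labelled atoms bear 0.23 e less charge, whatever its sign, at the transition state than at the reactant end of the path. Take 100 steps computed alike whose labelled atoms bear over 0.10 e less charge, signs aside, at the transition state: acetonitrile in the conductor-like model lowers the barrier in 31 of them, leaves it about the same in 35 and raises it in 34; this step is among the 35 with about the same barrier; in SMD acetonitrile leaves this step's barrier about the same.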